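The two reactants are `O=[C:2]=[CH:8]Cl` and `C1[CH:4]=[CH:1]1`. In the first, C2 is the central carbon of a cumulated system: it carries a double bond to oxygen on one side and a double bond to C8 on the other. C8 bears one hydrogen and one chlorine atom. In the second, C4 and C1 are the two doubly bonded carbons of a three-membered ring, each with one hydrogen, and both are joined to the same methylene carbon. The product is `O=[C:2]1[C@@H:8](Cl)[C@@H:1]2C[C@H:4]12`.

Reading the product against the reactants shows what has to happen. C8-C1 forms and C2-C4 forms, so a four-membered ring of carbon atoms closes, and it shares one edge with the three-membered ring that was already there. C8-C2 drops to a single bond, and C4-C1 drops to a single bond as well. The carbonyl oxygen stays on C2, and the chlorine stays on C8, which becomes a stereocentre, as do C1 and C4.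

Three questions are open. How far apart do the two pairs of reacting carbons stand at the start of the stretch in which the bonds change? How high does the energy go on the way? And do the two new bonds close together, or one after the other?

Two conventions are needed for what comes next. On the energies, what follows is electronic energy at B3LYP-D3(BJ)/def2-SVP in the gas phase wherever nothing else is named, with each barrier counted from the complex of the two partners. On the bonding, the charges are IAO charges and the bond orders are of Wiberg's kind, in the IAO basis.

The place to look near the reactant end is the pair of contacts between the two molecules, one at the carbonyl carbon C2 and one at the chlorine-bearing carbon C8. In the calculation, at 1% of the stretch of the path in which the bonds change the electronic energy at B3LYP-D3(BJ)/def2-SVP in the gas phase is 5.6 kcal/mol above the complex of the two partners, with C8-C1 at 2.83 Å (bond order 0.03), C2-C4 at 2.42 Å (0.09).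

The next thing to ask about is the top of the profile. The optimised saddle point gives a barrier of 12.9 kcal/mol in electronic energy above the complex of the two partners at B3LYP-D3(BJ)/def2-SVP in the gas phase. A single-point energy on the same geometry yields a barrier of 16.9 kcal/mol in electronic energy above the complex of the two partners at ωB97M-V/def2-TZVP//B3LYP-D3(BJ)/def2-SVP in the gas phase.

Beyond the saddle point, the same two contacts are worth a second look, now on the product side, where the four-membered ring takes its shape. There, at 75% of the stretch of the path in which the bonds change the electronic energy at B3LYP-D3(BJ)/def2-SVP in the gas phase is 7.3 kcal/mol below the complex of the two partners, with C8-C1 at 2.14 Å (bond order 0.68), C2-C4 at 1.51 Å (0.93).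

What remains is the sequence of the two ring-closing bonds over the whole path, as judged by the computed bond orders. On this question, along the path C8-C1 lags behind C2-C4.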